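Student: Here is the step, `C([NH2+:7][C@@:4]([O-:6])(OCC(F)(F)F)CN(S(c1c(cccc1Cl)Cl)(=O)=O)Cc1ccc(Oc2ccccc2)cc1)CC.c1[nH:10][c:1](ccc1)=[O:2]>>c1c(ccc(CN(S(=O)(c2c(cccc2Cl)Cl)=O)C[C@@:4](OCC(F)(F)F)([OH:6])[NH:7]CCC)c1)Oc1ccccc1.[c:1]1([OH:2])[n:10]cccc1`; how high is its barrier, and where do the protons sit at the transition state?

Tutor: The forecaster pictured the pyridone as a bifunctional shuttle on seeing these structures. Let us read the drawing before any energy comes in. In the reactants N7 carries H7 and a positive formal charge, and O6 on C4 carries a negative one. N10 of the pyridone carries H10, and its ring neighbour C1 bears O2. In the products O6 holds the former H10 and O2 holds the former H7, and N7 and N10 are both neutral. So O6-H10 and H7-O2 form, while N7-H7 and N10-H10 break. In kind, the step is a proton relay by way of 2-pyridone that turns a zwitterionic tetrahedral adduct into the neutral form.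

Now the reasoning from the structures alone. The forecaster reasoned that the charge-separated reactant would be very unstable relative to its neutral form in the gas phase. It reasoned that the trifluoroethoxy group and the sulfonamide-bearing carbon would temper the alkoxide only modestly. The forecaster concluded that the alkoxide would remain a strong base and that the ammonium would be a fairly strong acid. The step should be strongly downhill despite the cost of forming the hydroxypyridine tautomer. The forecaster expected the partners to lie ready in a cyclic arrangement, with little reorganisation needed. The forecaster judged that this driving force and the ready-made ring should keep the barrier down.

For the transition state, the forecaster expected a concerted but asynchronous transfer. It reasoned that the alkoxide would be the strongest driver and that H10 would be largely delivered to O6. The forecaster pictured the ring gaining pyridonate-like character and O2 becoming basic enough to pull H7 from N7. H7 should be in flight at the transition state, with N7-H7 clearly stretched.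

Now to the calculation. The source of both energies and geometries is a neural network potential named OrbMol v2. For the energies that come now, barriers start from the minimum on the reactant side, as gas-phase free energy (low modes treated after Grimme, at 298 K and 1 atm); at the start of the path the molecules lie together as a single complex. How high is the climb, then? The computation yields a barrier of 1.3 kcal/mol. The blind guess of 4.0 kcal/mol for the barrier came out 2.7 kcal/mol too high. The start is one located arrangement of the partners, in one conformer, which need not be the lowest.

Let us take the protons one at a time, and H10 comes up now. For the pyridone's N-H bond, the reactant picture has N10-H10 at 1.05 Å at the reactant end, and the saddle point has an N10-H10 length of 1.30 Å in the transition structure. On the oxygen side, the saddle point shows O6-H10 of length 1.19 Å at the saddle point. The forecast of 1.10 Å for O6-H10 turned out 0.09 Å too short. In the product picture, the same bond appears as O6-H10 at 0.99 Å at the product end of the path.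

Lengths are one measure, and bond orders are another. Wiberg bond orders were taken from GFN2-xTB. Around H10, the saddle point carries a bond order of 0.45 for O6-H10 at the saddle point and a bond order of 0.42 for N10-H10. Among the carbon-oxygen bonds, the same structure shows a bond order of 1.13 for O6-C4 and a bond order of 1.34 for O2-C1. Around H7, the saddle point carries a bond order of 0.32 for H7-O2 and a bond order of 0.57 for N7-H7.

Now the lengths around H7, on the side of O2. The saddle point has H7-O2 at 1.33 Å in the transition structure, and the product picture has an H7-O2 distance of 1.00 Å at the path's end. Setting the two new bonds side by side, O6-H10 at the saddle point, 1.19 Å, is shorter than H7-O2, 1.33 Å.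

That brings us to N7-H7. The reactant picture has N7-H7 of length 1.05 Å at the reactant end of the path, and the saddle point has N7-H7 of length 1.18 Å at the saddle point. The guess of 1.25 Å for N7-H7 turned out 0.07 Å too long. The potential imitates ωB97M-V/def2-TZVPD. A correction fitted to DFT on like steps lowered the energy of the saddle point by three tenths of a kcal/mol.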